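Notes to self on one step. The forecaster had the structures and no number from the calculation. What it saw was the drawn reaction, `c1(nc(n[c:2]([Cl:1])c1SC)N(C)C)N1CCN(CC1)C.c1cc[c:5]([O-:9])cc1>>S(C)c1c(nc(N(C)C)n[c:2]1[O:9][c:5]1ccccc1)N1CCN(CC1)C.[Cl-:1]`. Two changes are marked: C2-O9 forms and C2-Cl1 breaks. The central ring has six atoms, two of them nitrogen. It carries a methylthio group, a dimethylamino group and a piperazine ring. One ring carbon, C2, bears the chlorine in the substrate, and O9 of the phenoxide is bonded to C5. In the product O9 is bonded to both C2 and C5, and chloride is a separate anion.

In kind, the step is an attack by an anionic nucleophile on an aromatic carbon that bears a halogen.

The forecaster thought that the two ring nitrogens would activate C2 by taking up negative charge. It judged that the ring would remain far from electron-poor. It argued that the dimethylamino and piperazinyl groups would push lone-pair density into the ring. The forecaster reasoned that the ring would resist taking up charge. It thought the phenoxide a delocalised and fairly weak oxygen nucleophile. The forecaster expected a fairly well-developed C2-O9 bond at the transition state because the ring should resist the charge. It expected C2-Cl1 to be clearly stretched there as chloride began to leave and helped carry the charge. For the barrier, the forecaster reasoned that the phenoxide oxygen would partly give up its stabilising contacts with peripheral hydrogens. It judged that the resisting ring and the neighbouring methylthio group would raise the cost.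

Behind the energies and geometries stands the neural network potential OrbMol v2. For these notes, the measure is gas-phase electronic energy, from the complex of the two partners, save where noted. How high is the step? The computation yields a 15.4 kcal/mol barrier for attack of O9 on C2. The blind forecast of 22.0 kcal/mol for the barrier came out 6.6 kcal/mol too high. Over the whole step there is a reaction energy of -20.9 kcal/mol, from the first minimum to the last, the products staying together as one complex. One starting conformer underlies the barrier.

Next, the geometry of the saddle point. The product has C2-O9 at 1.38 Å in the path's last minimum, and the saddle point has C2-O9 at 1.84 Å at the saddle. As to the forming bond, the forecast of 1.85 Å for C2-O9 was 0.01 Å too long.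

Throughout, Wiberg bond orders and charges are from GFN2-xTB. On that scheme the saddle point has a C2-O9 bond order of 0.44 at the transition state and a C5-O9 bond order of 1.21. Between the two partners, the phenoxide has given up charge at the transition state, and the substrate has taken up charge at the transition state.

What of the C2-Cl1 bond? The saddle point has a C2-Cl1 bond order of 0.89 at the saddle point. The reactant has C2-Cl1 measuring 1.75 Å at the start of the path, and the saddle point has a C2-Cl1 length of 1.79 Å at the transition state. The guess of 2.15 Å for C2-Cl1 was 0.36 Å too long. The potential mimics ωB97M-V/def2-TZVPD. The energy of the saddle point was lowered by three tenths of a kcal/mol, to agree with DFT on like steps.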